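The bonds to be made and broken are named by the labels of `CS[C:9](=[S:7])[O:2][CH2:8][CH2:3]N(C)C(C)=O>>CS[C:9]([SH:7])=[O:2].CC(=O)N(C)[CH:3]=[CH2:8]`: H3-S7 forms, while H3-C3 and C8-O2 break. The step drawn here, read from left to right, is a Chugaev elimination. The left side holds one molecule, `CS[C:9](=[S:7])[O:2][CH2:8][CH2:3]N(C)C(C)=O`, with no ring and no formal charge as drawn. Its centre is C9, a carbon that carries three groups: the thiocarbonyl sulfur S7 through a double bond, a methylthio group through a single bond, and O2 through a single bond. O2 links C9 to a two-carbon chain. C8 is the methylene attached to O2, and C3, the neighbouring methylene, carries H3, a second hydrogen and the nitrogen of an amide. That nitrogen also bears a methyl group and an acetyl group, and no bond of the methylthio group or of the amide group changes in the step. As drawn, S7 and C3 are the two ends of a chain that runs through C9, O2 and C8, and H3 stands on the C3 end. At the saddle point the reacting atoms H3, C3, C8, O2, C9 and S7 form a ring of six atoms. The right side holds two molecules, each without formal charge. In `[CH2:8]=[CH:3]N(C)C(C)=O`, C3-C8 rises to a double bond, and C3 now bears one hydrogen beside the amide nitrogen. In `CS[C:9](=[O:2])[SH:7]`, O2-C9 rises to a double bond, C9-S7 drops to a single bond, and S7 now bears the former H3. The geometries come from B3LYP-D3(BJ)/def2-SVP; the barriers, electronic energies in the gas phase, count from the reactant at its lowest located minimum. The barrier of this step: 41.1 kcal/mol at B3LYP/def2-SVP; 42.1 kcal/mol at B3LYP-D3(BJ)/def2-SVP; the move, +1.0 kcal/mol. That move has a median of -0.5 kcal/mol in its class (94 steps computed alike) and runs from -1.6 kcal/mol to +0.8 kcal/mol in eight of ten: this step lies over the upper end of that span. Between B3LYP/def2-SVP and B3LYP-D3(BJ)/def2-SVP the class's median move is small, -0.5 kcal/mol: on a next step of this class computed alike it is the allowance that counts: 1.3 kcal/mol around the barrier at B3LYP/def2-SVP with the median added, as in eight of ten or more of these steps. On this step itself 41.1 kcal/mol with the median added gives 40.6 kcal/mol, 1.5 kcal/mol from the 42.1 kcal/mol at B3LYP-D3(BJ)/def2-SVP: outside that allowance; with nothing added the two barriers lie 1.0 kcal/mol apart; this step is one of the 94 steps counted.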